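I start with what is drawn: `COC(=O)[C:2]1=[C:4](c2cccc(F)c2)[CH2:9][C:1](=[O:5])[CH2:6]1>>COC(=O)[C:2]([C:4](c1cccc(F)c1)=[CH2:9])=[CH2:6].[C-:1]#[O+:5]`. On seeing these structures the forecaster reasoned that the two ring bonds of C1 should loosen in concert but unevenly. It reasoned that the ester group and the fluoroaryl group should help the two methylene ends to different degrees.

I check the drawing before going on. The ring has five atoms: C2, C4, C9, C1 and C6. C2 carries the ester group. C4 carries the fluoroaryl group. C1 is the carbonyl carbon, with O5 on it. C9 and C6 are the methylene carbons on either side of C1. C9 is joined to C4, and C6 is joined to C2. C9-C1 breaks. C6-C1 breaks. C9-C4 rises to a double bond. C2-C6 rises to a double bond. C4-C2 drops to a single bond. C1 and O5 leave as carbon monoxide. That is the whole change, and I am sure of it.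

Now the forecaster's argument on the two sides. Stretching C6-C1 would put radical character on an allylic array across C6, C2 and C4, and the aryl group on C4 could spread it. Stretching C9-C1 would put it across C9, C4 and C2, and the ester group on C2 would do that job. The forecaster judged the aryl-assisted side the more willing. It expected C6-C1 to be the longer bond at the transition state, with C9-C1 lagging behind.

For the barrier, the forecaster reasoned that two strong carbon-carbon single bonds must break while the ketone carbon reorganises toward a triple bond. It thought the conjugated diene and the released carbon monoxide would repay only part of that cost at the transition state. It expected both stretched bonds to stand clearly past a single bond yet short of separation. The forecaster concluded that the transition state should sit roughly midway between reactant and products. The forecaster guessed a figure for the barrier and a length for each of the two bonds. I fix those expectations here, before any number.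

As drawn, from left to right, this step is a cheletropic loss of carbon monoxide from a cyclic ketone to a diene.

Now I turn to the calculation. Barriers are counted from the reactant at its lowest located minimum; unless something else is named they are given in free energy (low modes after Grimme, 1 atm), in the gas phase, at ωB97M-V/def2-TZVP//B3LYP-D3(BJ)/def2-SVP. The two ends of the step come with a reaction energy of 10.0 kcal/mol in free energy (low modes after Grimme, 1 atm) between the separate, relaxed molecules of the two sides at ωB97M-V/def2-TZVP//B3LYP-D3(BJ)/def2-SVP in the gas phase.

How high is the climb? On the geometries optimised at B3LYP-D3(BJ)/def2-SVP, the saddle point's and those of the minima on both sides, the barrier in free energy (low modes after Grimme, 1 atm) above the reactant at its lowest located minimum in the gas phase comes to 51.6 kcal/mol at B3LYP-D3(BJ)/def2-SVP, 49.6 kcal/mol at B3LYP-D3(BJ)/6-31G(d), 49.8 kcal/mol at M06-2X/6-311+G(d,p), 55.1 kcal/mol at ωB97X-D/6-311+G(d,p) and 51.9 kcal/mol at ωB97M-V/def2-TZVP. The blind forecast of 45.0 kcal/mol for the barrier in free energy (low modes after Grimme, 1 atm) above the reactant at its lowest located minimum at ωB97M-V/def2-TZVP//B3LYP-D3(BJ)/def2-SVP in the gas phase lies 6.9 kcal/mol under the calculated value.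

Next, the geometry. I take the bond from C1 to C9. The reactant has C9-C1 measuring 1.53 Å at the reactant end of the path. The saddle point has C9-C1 measuring 2.18 Å at the transition state. The forecast of 2.12 Å for C9-C1 is 0.06 Å shorter than the calculated value and counts as a hit.

Now the bond from C1 to C6. The reactant has C6-C1 measuring 1.53 Å at the reactant end of the path. The saddle point has C6-C1 measuring 2.09 Å at the transition state. The forecast of 2.25 Å for C6-C1 is 0.16 Å longer than the calculated value. Side by side, C6-C1 at the transition state, 2.09 Å, is shorter than C9-C1, 2.18 Å. The forecaster's guess that C6-C1 would be the longer bond does not hold.

By bond order is meant the Wiberg bond order in the IAO basis, by charge the IAO charge, at B3LYP-D3(BJ)/def2-SVP. What happens to the charges? C1 carries 0.39 e on C1 at the reactant end of the path, then 0.22 e on C1 at the transition state. C9 carries -0.30 e on C9 at the reactant end of the path, then -0.27 e on C9 at the transition state. C6 carries -0.30 e on C6 at the reactant end of the path, then -0.24 e on C6 at the transition state.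

The two breaking bonds show a C9-C1 bond order of 0.37 and a C6-C1 bond order of 0.42. The departing carbonyl shows a C1-O5 bond order of 2.28. In the remaining chain I read a C9-C4 bond order of 1.43, a C2-C6 bond order of 1.38 and a C4-C2 bond order of 1.32.

How far have the bonds come? C9-C1 has made 62% of its change in bond order, and C6-C1 has made 57% of its change in bond order. The two breaking bonds have made 59% of their change in bond order on average. The calculation adds a synchronicity of 0.95 at the transition state. Along the path the bonds change in one stage. The blind forecast that the transition state would be central holds: the saddle point is central.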